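`C[CH:7]=[O:8].C[C:4](C)=[CH:5]N`

I start from what is drawn. The aldehyde `C[CH:7]=[O:8]` is the same partner in both reactions. Its carbonyl carbon is C7 and its oxygen is O8. The alkene partner carries two methyl groups on C4 in both cases. The one change sits on C5, an atom that itself takes a new bond. In the amino member the alkene is `C[C:4](C)=[CH:5]N`, with the amino group on C5. In the hydrogen member it is `C[C:4](C)=[CH2:5]`, and C5 bears hydrogens alone. C4-C7 forms and C5-O8 forms. The product is a ring of four atoms, an oxetane, here `C[C@@H]1O[C@H](N)C1(C)C` and there `CC1OCC1(C)C`.

What would one expect from these drawings? The forecaster reasoned that the two new bonds would form unevenly and that C5 would be left short of electrons until the oxygen arrives. It thought that hydrogens on C5 would give this positive character no support. With nitrogen on C5, the forecaster expected the lone pair to push electron density toward C4 and to spread the charge at C5 onto nitrogen. It therefore expected the amino member to have the much lower barrier.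

I need an energy now, and its convention: barriers are counted from the complex of the two partners; unless something else is named they are given in electronic energy, in the gas phase, at ωB97M-V/def2-TZVP//B3LYP-D3(BJ)/def2-SVP. On the ordering, the blind forecast that the amino member would have the lower barrier holds: the barrier in electronic energy above the complex of the two partners at ωB97M-V/def2-TZVP//B3LYP-D3(BJ)/def2-SVP in the gas phase for the hydrogen member, 63.7 kcal/mol, is higher than that for the amino member, 36.5 kcal/mol. In the calculation the barrier in electronic energy above the complex of the two partners at ωB97M-V/def2-TZVP//B3LYP-D3(BJ)/def2-SVP in the gas phase of the amino member lies 27.2 kcal/mol below that of the hydrogen member. As for the size of that gap, the blind forecast of 18.0 kcal/mol for the gap by which the amino member would lie below the other, both barriers taken in electronic energy above the complex of the two partners at ωB97M-V/def2-TZVP//B3LYP-D3(BJ)/def2-SVP in the gas phase, came out 9.2 kcal/mol too small.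

Now I look at each transition state. One note on the quantities: the charges are IAO charges and the bond orders are of Wiberg's kind, in the IAO basis, at B3LYP-D3(BJ)/def2-SVP. I ask about the two forming bonds, and at the transition state of the amino member, C4-C7 is further along than C5-O8. On how evenly the bonds change, the synchronicity at the transition state of the amino member, 0.44, is smaller than that at the transition state of the hydrogen member, 0.91. Averaged over both new bonds, the mean share of their change in bond order that the two forming bonds have made at the transition state of the hydrogen member, 41%, and that at the transition state of the amino member, 43%, are about the same. On the place along the path, the transition state is central in both members.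

Next the charges, and I begin at the substituted atom. At C5, the charge on C5 at the transition state of the hydrogen member, -0.03 e, is more negative than that at the transition state of the amino member, 0.18 e. Its bonding partner is O8, where the charge on O8 at the transition state of the amino member, -0.70 e, is more negative than that at the transition state of the hydrogen member, -0.56 e. For the neighbouring alkene carbon, the charge on C4 at the transition state of the amino member, -0.05 e, is more positive than that at the transition state of the hydrogen member, -0.08 e.

I also check where each step ends: the reaction energy in electronic energy between the minima at the two ends of the path at ωB97M-V/def2-TZVP//B3LYP-D3(BJ)/def2-SVP in the gas phase for the hydrogen member, -3.2 kcal/mol, is higher than that for the amino member, -8.2 kcal/mol.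

One reacting atom is left. Which charge on C7 goes with the lower barrier?

In this pair the lower barrier in electronic energy above the complex of the two partners at ωB97M-V/def2-TZVP//B3LYP-D3(BJ)/def2-SVP in the gas phase goes with the less positive charge on C7 at the transition state.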